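Start with what hangs on the reacting atoms in the reaction as drawn: `CC(C)/[CH:5]=[S+:7]/[O-:9].CS(=O)(=O)/[CH:6]=[CH:1]/C>>CC(C)[C@H:5]1[S:7][O:9][C@H:1](C)[C@H:6]1S(C)(=O)=O`. The step drawn here, read from left to right, is a 1,3-dipolar cycloaddition of a sulfine (a thiocarbonyl oxide) to an alkene. What sits on the sulfine, then? Its carbon C5 carries an isopropyl group and one hydrogen, and it is double-bonded to S7, which bears a formal positive charge. O9 is bonded to S7 and bears a formal negative charge. And on the alkene? You find one substituent at each end: C6 carries a methylsulfonyl group and C1 a methyl group, and each of these carbons also has one hydrogen. The two groups are drawn trans across the double bond C6-C1. The sulfur of the methylsulfonyl group has no label, and that group appears unchanged on the right-hand side of the arrow. Which atoms meet? Read the labels across the arrow: C5 pairs with C6, and O9 pairs with C1. Two bonds form, C5-C6 and O9-C1. C5-S7 drops to a single bond, and C6-C1 drops to a single bond. At the transition state the reacting atoms form a ring of five atoms, and the shape is endo. What is new in the product? A five-membered ring runs through C5, S7, O9, C1 and C6. S7 now bears C5 and O9 and has no formal charge. C5, C6 and C1 are drawn as stereocentres, each with its own group and one hydrogen. Counted from the complex of the two partners: electronic energies, gas phase, geometries from B3LYP-D3(BJ)/def2-SVP throughout. The two molecules first bind to a complex that lies 16.0 kcal/mol below them at B3LYP-D3(BJ)/def2-SVP; the saddle point lies above that complex and 0.8 kcal/mol below the separated molecules: hence the barriers here count from the complex. The depth of the complex is no sharp number here: in a double-zeta basis close partners borrow each other's basis functions, and that lowers both the complex and the transition state by a few kcal/mol against the separated molecules. This step's barrier reads 15.2 kcal/mol at B3LYP-D3(BJ)/def2-SVP and 21.9 kcal/mol at B3LYP-D3(BJ)/def2-TZVP, a move by +6.7 kcal/mol. In its class, 450 steps computed alike, the same change comes to +5.7 kcal/mol in the median and to between +4.5 kcal/mol and +6.9 kcal/mol in eight of ten: this step lies inside that span. The barrier at B3LYP-D3(BJ)/def2-SVP with the class's median added came within 1.2 kcal/mol of the barrier at B3LYP-D3(BJ)/def2-TZVP in eight of ten or more of these steps: allow for as much on a next step of the class. For this step the sum is 20.9 kcal/mol and the barrier at B3LYP-D3(BJ)/def2-TZVP 21.9 kcal/mol: 1.0 kcal/mol apart, within the allowance; without the median added the miss is 6.7 kcal/mol; this step is itself among the 450 steps counted.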